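Bonds to make and break in `C[S@:3](=[O:1])[CH2:5][CH2:2]C(=O)c1ccccc1>>C[S:3][OH:1].O=C(c1ccccc1)[CH:2]=[CH2:5]`: H2-O1 forms, and H2-C2 and C5-S3 break. The step drawn here, read from left to right, is a sulfoxide syn elimination. Note to self, one molecule goes in: an open chain with a sulfoxide at one end and an aryl ketone at the other. S3 is the sulfoxide sulfur, drawn as a stereocentre. It carries a methyl group, the oxygen O1 on a sulfur-oxygen double bond, and the methylene carbon C5. C5 links S3 to C2, and C2 is a second methylene. C2 also carries the benzoyl group, a ketone carbonyl with a phenyl ring on it, so C2 is the carbon directly beside the carbonyl carbon. H2 is one of the two hydrogens on C2. Keep the connectivity in view: H2 sits on C2, C2 is joined to S3 through C5, and S3 holds O1. The hydrogen ends up on an oxygen of the same molecule, and that one reactant falls into two products. The methyl group, the carbonyl and the phenyl ring stay as drawn throughout. In the transition state, the ketone carbonyl is s-cis to the forming C2-C5 double bond. One product is methanesulfenic acid, where S3-O1 drops to a single bond, O1 now bears the former H2 and sulfur is left with its methyl group and O1. The other is phenyl vinyl ketone: C2-C5 rises to a double bond, C2 now bears one hydrogen and the benzoyl group, and C5 is a terminal methylene. Electronic energies in the gas phase, barriers from the reactant at its lowest located minimum; both levels on geometries from B3LYP-D3(BJ)/def2-SVP. This step's barrier is 15.5 kcal/mol at B3LYP-D3(BJ)/def2-SVP and 22.0 kcal/mol at B3LYP-D3(BJ)/def2-TZVP: it moves by +6.5 kcal/mol. Its class, 48 steps computed alike, has a median of +6.5 kcal/mol for that change, with eight of ten from +5.8 kcal/mol to +7.3 kcal/mol: this step lies inside that span. What to allow for on a next step of this class computed alike: 0.8 kcal/mol around the barrier at B3LYP-D3(BJ)/def2-SVP with the class's median added, as in eight of ten or more of these steps. On this step itself 15.5 kcal/mol with the median added gives 22.0 kcal/mol, 0.0 kcal/mol from the 22.0 kcal/mol at B3LYP-D3(BJ)/def2-TZVP: within that allowance; without the median added the miss is 6.5 kcal/mol; this step is one of the 48 steps counted.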